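`C[N-:2][N+:1]#[C:9]c1c(F)c(F)c(F)c(F)c1F.CN(C)[C:3]#[N:4]`

Let's start from the bonds. Two have to be made here, C9-N4 and N2-C3: `C[N-:2][N+:1]#[C:9]c1c(F)c(F)c(F)c(F)c1F.CN(C)[C:3]#[N:4]>>CN(C)[c:3]1[n:2](C)[n:1][c:9](-c2c(F)c(F)c(F)c(F)c2F)[n:4]1`. The drawing has no bond to break. The step drawn here, read from left to right, is a 1,3-dipolar cycloaddition of a nitrile imine to a cyano group.

Read the left side with me. One molecule has a methyl group on N2, which carries a formal negative charge. N1 carries a formal positive charge and is triple-bonded to C9, and C9 bears the pentafluorophenyl ring. The other molecule has a dimethylamino group on C3, and C3 is triple-bonded to N4. Now the right side. There you find a ring of five atoms, three nitrogens and two carbons. Go round it by label and you meet N1, N2, C3, N4 and C9, with the methyl group still on N2, the dimethylamino group still on C3 and the fluorinated ring still on C9. C9 and N2 are the two ends of the chain C9, N1, N2, and C3 and N4 are the two ends of the cyano group, so each end of the one meets an end of the other. C9-N1 and N4-C3 are drawn as triple bonds on the left and stand as ring bonds on the right.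

You need two conventions for the numbers. Here the level is B3LYP-D3(BJ)/def2-SVP in the gas phase, energies are told in electronic energy and a barrier is measured from the complex of the two partners, save where something else is named. By bond order is meant the Wiberg bond order in the IAO basis, by charge the IAO charge.

Two things are open for you: where the transition state lies on the path, and whether the two new bonds change together or in turn. Where does the transition state lie? The transition state is reached at 21% of the stretch of the path in which the bonds change. Put your finger on C9 and N4, then on N2 and C3: 21% of the way along the stretch of the path in which the bonds change, the electronic energy at B3LYP-D3(BJ)/def2-SVP in the gas phase lies 17.0 kcal/mol above the complex of the two partners; C9-N4 measures 2.01 Å (bond order 0.32), N2-C3 measures 2.57 Å (0.13).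

How high is that climb? The calculation gives a barrier of 17.0 kcal/mol above the complex of the two partners, in electronic energy at B3LYP-D3(BJ)/def2-SVP in the gas phase. Beside it stands a barrier of 17.9 kcal/mol above the complex of the two partners, in electronic energy at ωB97M-V/def2-TZVP//B3LYP-D3(BJ)/def2-SVP in the gas phase.

How far have the bond changes come at the transition state? Judged by how far the bond changes have come at the transition state, 18% on average (under 40% early, over 60% late), the transition state is early; the per cent of the stretch says where it lies on the way, which is another measure.

Now for the second thing you wanted to know. Do C9-N4 and N2-C3 change together or one after the other? Along the path C9-N4 changes before N2-C3. And where does each of them reach the midpoint of its change? C9-N4 has made half of its change by 34% of the stretch of the path in which the bonds change, and N2-C3 has made half of its change by 68% of that stretch.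

Now turn to N2 and C3, with C9 and N4 beside them: 75% of the way along the stretch of the path in which the bonds change, the electronic energy at B3LYP-D3(BJ)/def2-SVP in the gas phase lies 23.6 kcal/mol below the complex of the two partners; C9-N4 measures 1.40 Å (bond order 1.14), N2-C3 measures 1.87 Å (0.73). At 75% of that stretch the path is not yet at its end: the energy there lies 48.5 kcal/mol above the minimum at the product end of the path. In the calculation the step has a -72.1 kcal/mol reaction energy between the minima at the two ends of the path, in electronic energy at B3LYP-D3(BJ)/def2-SVP in the gas phase.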